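On seeing `F[C:8]1=[CH:1][CH2:6][N:4]=[N:7][C@H:9]1c1ccccc1>>F/[C:8]([CH:1]=[CH2:6])=[CH:9]\c1ccccc1.[N:4]#[N:7]`, the forecaster thought of one ring splitting into a diene and dinitrogen. As drawn, from left to right, this step is a retro-Diels-Alder loss of dinitrogen from a 3,6-dihydropyridazine to a diene.

What does the drawing hold? The ring of the reactant has six atoms. Going round it one meets C8, C1, C6, N4, N7 and C9. C8 carries the fluorine and is doubly bonded to C1. C6 is a methylene carbon, C9 carries the phenyl group, and N4 and N7 are joined by a double bond. C6-N4 and C9-N7 are the two bonds that break. N7-N4 rises to a triple bond, C6-C1 and C8-C9 each rise to a double bond, and C1-C8 drops to a single bond.

Should the two breaking bonds stretch alike? The forecaster judged that the two would differ. It reasoned that the phenyl group on C9 should stabilize the electron deficiency or radical character that might develop at that carbon. The methylene carbon C6 would get no such help. C9-N7 was therefore expected to stand clearly longer than C6-N4 at the transition state. Both distances were expected to be only moderately stretched.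

How high should the barrier be, and where should the transition state lie along the path? The forecaster expected the enormous stability of dinitrogen to make the loss strongly exothermic. That release of energy should keep the barrier down. It should also place the transition state close to the reactant. The forecaster concluded that the nitrogen-nitrogen bond would remain distant from its final length and that the transition state would be early. The forecaster guessed a figure for the barrier and one for each distance.

What does the calculation give for the energy? Barriers are counted from the minimum at the reactant end of the path; unless something else is named they are given in electronic energy, in the gas phase, at ωB97M-V/def2-TZVP//B3LYP-D3(BJ)/def2-SVP. For the step as a whole it has a reaction energy of -41.2 kcal/mol in electronic energy between the minima at the two ends of the path at ωB97M-V/def2-TZVP//B3LYP-D3(BJ)/def2-SVP in the gas phase. For the climb it has a barrier in electronic energy above the minimum at the reactant end of the path at ωB97M-V/def2-TZVP//B3LYP-D3(BJ)/def2-SVP in the gas phase that comes to 9.7 kcal/mol. The blind forecast of 23.0 kcal/mol for the barrier in electronic energy above the minimum at the reactant end of the path at ωB97M-V/def2-TZVP//B3LYP-D3(BJ)/def2-SVP in the gas phase came out 13.3 kcal/mol too high.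

How long are the two carbon-nitrogen bonds? The path has a single stage. The methylene end has C6-N4 at 1.50 Å at the reactant end of the path and then C6-N4 at 1.66 Å at the transition state. The forecast of 2.05 Å for C6-N4 came out 0.39 Å too long. At the carbon with the phenyl group, the optimised structures have C9-N7 at 1.52 Å at the reactant end of the path and then C9-N7 at 1.92 Å at the transition state. The forecast of 2.30 Å for C9-N7 came out 0.38 Å too long.

The bonding is the next question. By bond order is meant the Wiberg bond order in the IAO basis, by charge the IAO charge, at B3LYP-D3(BJ)/def2-SVP. The two breaking bonds show a C6-N4 bond order of 0.73 at the transition state and a C9-N7 bond order of 0.54. The bond order of C6-N4 at the transition state, 0.73, is larger than that of C9-N7, 0.54. The carbon frame shows a C6-C1 bond order of 1.18 at the transition state, a C8-C9 bond order of 1.20 and a C1-C8 bond order of 1.59. Between the two nitrogens stands an N7-N4 bond order of 2.30.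

What do the nitrogen atoms carry? The calculation sets a charge of -0.10 e on N7 at the reactant end of the path beside a charge of -0.07 e on N7 at the transition state. Its neighbour has a charge of -0.09 e on N4 at the reactant end of the path and a charge of -0.05 e on N4 at the transition state.

How far along does all this put the step? C6-N4 stands at 24% of its change in bond order, and C9-N7 stands at 42% of its change in bond order. On average the two breaking bonds stand at 33% of their change in bond order. The blind forecast that the transition state would be early holds: this is an early transition state.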